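What did the forecaster have? It could see the structures and the bonds that change. It could see no calculated number. I start where it started, with the drawing.

The step is `C(c1ccc(N)cc1)(C[CH:1][c:6]1ccccc1)=O.c1cccc(c1)S(=O)(=O)[CH:2]=[CH2:7]>>c1ccc(S([CH:2][CH2:7][C@@H:1](CC(=O)c2ccc(N)cc2)[c:6]2ccccc2)(=O)=O)cc1`.

The drawing shows an addition of a carbon radical to an alkene with an acceptor group.

I read the drawing atom by atom. In the substrate, C1 carries the radical and is bonded to C6 of a phenyl ring. A methylene group separates C1 from the ketone carbon. An amino group sits para to the ketone on the other ring. In the phenyl vinyl sulfone, C2 bears the sulfonyl group and C7 is the terminal carbon. C1-C7 forms. C7-C2 becomes single. In the product, C2 carries the radical.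

Now the forecaster's reasoning. The forecaster reasoned that the spin on C1 spread into the phenyl ring through C6. It thought C1 would give up much of that delocalisation as it pyramidalised. The forecaster expected a far less reactive radical than a simple alkyl one. It expected some polar help from charge transfer towards the sulfone. The forecaster judged that the sulfonyl group would stabilise the new radical on C2 only modestly. A sigma bond replacing a pi bond should make the step exothermic. The stabilised reactant radical should reduce that driving force. Attraction between the two partners should be partly lost at the transition state, and that loss should raise the barrier. The forecaster thought a moderate driving force and a stabilised radical should give an early transition state, but the second reason is mistaken, as stabilising the reactant radical tends to make the transition state later. The forecaster expected the forming bond to be long there.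

I leave the forecast and go to the calculation. I fix one thing at once: counting starts at the complex of the two partners, with gas-phase electronic energy.

The origin of energies and geometries is a neural network potential named OrbMol v2.

I take the height of the step. The addition faces an 11.7 kcal/mol barrier. The blind forecast of 11.0 kcal/mol for the barrier was 0.7 kcal/mol too low. A single arrangement and conformer of the partners was followed, and a lower one is not ruled out.

I note the balance of the step as well: a reaction energy that comes to -10.1 kcal/mol from start to end of the path.

Now the geometry, one bond at a time. The two vinyl carbons give C7-C2 measuring 1.32 Å in the path's first minimum, C7-C2 measuring 1.36 Å in the transition state and C7-C2 measuring 1.48 Å at the product end. On the substrate side I find C1-C6 of length 1.41 Å in the path's first minimum, C1-C6 measuring 1.45 Å at the transition state and C1-C6 measuring 1.52 Å at the path's product end.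

I turn to the new bond. The calculation finds C1-C7 measuring 1.56 Å in the path's last minimum. Beside it stands C1-C7 measuring 2.16 Å at the saddle point. The guess of 2.28 Å for C1-C7 was 0.12 Å too long. The potential aims to copy ωB97M-V/def2-TZVPD.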